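The forecaster thought at once of a ring of four reacting atoms, in which one sigma bond and the pi bond of the imine would be spent for two new sigma bonds. What are the structures behind that thought? The reactants are `C[N:5]=[CH2:9]` and `N[C:4](=O)[OH:2]`, and the product is the one molecule `C[N:5]([OH:2])[CH2:9][C:4](N)=O`. Set side by side, the drawings show what has to change. C9-C4 forms. N5-O2 forms. C4-O2 breaks. C9-N5, drawn double in the reactant, drops to a single bond. The hydrogen on O2 is on O2 in both drawings.

What would one need to know in order to name a barrier from the drawings alone? The forecaster reasoned that no orbital symmetry helps a four-centre exchange of this kind, so the barrier should be high. It reasoned that the amino group on C4 feeds the carbonyl group, so C4 would be a poor electrophile toward C9. The forecaster judged the hydroxyl group a poor leaving group, since no proton is moved in the step. It thought that N5 would have to attack an oxygen still bound to carbon, and that this should be costly. On these reasons the forecaster guessed its barrier.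

And where would the saddle point stand between the two sides? The forecaster argued that the product keeps the amide, gives up the carbon-nitrogen double bond and takes on a weak nitrogen-oxygen single bond. It expected the two sides to lie close in energy, with the product perhaps somewhat above. The transition state should therefore be central, in the forecaster's view. The forecaster pictured both bonds to O2 as stretched to about half-formed lengths, and that is how it guessed a length for each of C4-O2 and N5-O2.

Whose numbers are to be set against this, and of what kind?

The saddle point and the energies are the RGD1 data set's: electronic energies at B3LYP-D3/TZVP in the gas phase, each side as the set optimised it, each molecule on its own. The set assigned the saddle point to this reaction with a trained classifier and reports no path followed from it at a DFT level. Bond orders (Wiberg, IAO basis) and IAO charges are ours, at B3LYP-D3(BJ)/def2-SVP on the set's geometries.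

How do the four ring atoms stand at the saddle point? The calculation gives lengths of 1.83 Å for C9-C4 and 1.98 Å for N5-O2 and 1.77 Å for C4-O2 at the transition state. A length alone does not tell how much bond there is, and the bond orders speak to that question. The calculation gives a bond order of 0.55 for C9-C4, a bond order of 0.41 for N5-O2 and a bond order of 0.50 for C4-O2. The fourth side of the ring shows a bond order of 1.31 for C9-N5. How do the two forming bonds compare? At the transition state, N5-O2 is less advanced than C9-C4. As shares of the whole change: C9-C4 has made 59% of its change in bond order at the transition state, and N5-O2 has made 43% of its change in bond order. For the breaking bond, C4-O2 has made 52% of its change in bond order. Over all of them, the three forming and breaking bonds have made 51% of their change in bond order on average.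

Where does the charge sit in the ring? The calculation finds a charge of 0.53 e on C4 and a charge of -0.57 e on O2. On the imine side it finds a charge of -0.07 e on N5 and a charge of -0.23 e on C9.

How high is the saddle point? The calculation gives a barrier of 77.0 kcal/mol above the separate reactants. What does the step as a whole cost or give back? The calculation gives a reaction energy of 18.0 kcal/mol. At this level it puts the product further above the separate reactants than was forecast. For the back reaction it gives a reverse barrier of 59.0 kcal/mol above the product.

Now the verdicts, item by item. On the height: the blind forecast of 52.0 kcal/mol for the barrier was 25.0 kcal/mol too low. On the forming bond to oxygen: the blind forecast of 1.85 Å for N5-O2 at the transition state was 0.13 Å too short, which counts as a hit. On the breaking bond: the forecast of 1.95 Å for C4-O2 was 0.18 Å too long. On the place of the saddle point between the two sides: the blind forecast that the transition state would be central holds: this is a central transition state. A second calculation, at the more reliable ωB97M-V/def2-TZVP//B3LYP-D3(BJ)/def2-SVP and with each molecule at its lowest located minimum, gives this step a forward barrier of 91.2 kcal/mol.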